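Notes for later, starting with what sits where in the drawing: `Clc1ccccc1[N:6]=[N+:1]=[N-:4].CC(=O)O[CH:3]=[CH2:8]>>CC(=O)O[C@@H:3]1[N:6](c2ccccc2Cl)[N:1]=[N:4][CH2:8]1`. Partner A is `[N-:4]=[N+:1]=[N:6]c1ccccc1Cl`, which bears N1, N4 and N6, and partner B is `[CH2:8]=[CH:3]OC(C)=O`, which bears C3 and C8. N6 carries the ortho-chlorophenyl ring, N1 is the middle nitrogen of the azide, and N4 is the bare end. On the other side, C3 carries the acetoxy group and C8 is a plain methylene end. As drawn, from left to right, this step is a 1,3-dipolar cycloaddition of an azide to an alkene. Two bonds form, N6-C3 and N4-C8. The product holds a five-membered ring with three nitrogens and two carbons. C3-C8 drops to a single bond, and so does N6-N1.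

What should the structures alone suggest? The forecaster mistook N4 for the electron-richer end of the azide and N6 for the electrophilic end, whereas in an azide the substituted nitrogen is the nucleophilic end and the bare nitrogen the electrophilic one. It reasoned that C8 would be the nucleophilic carbon and C3 the electrophilic one. On that mistaken view of the azide, each new bond would join two like centres, and the forecaster concluded that the pairing would be mismatched. That supposed mismatch, it reasoned, should raise the barrier. The forecaster still expected N4-C8 to be further along and N6-C3 to stay the longer of the two, with C3 held back by its oxygen substituent and the aryl group near N6. It reasoned that the free-energy barrier would carry the loss of translational and rotational entropy on top of an intrinsic electronic barrier.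

Now the saddle point. The optimised structure has N6-C3 at 2.18 Å and N4-C8 at 2.07 Å at the transition state, and it carries a single imaginary frequency of 403i cm-1. The blind forecast of 2.35 Å for N6-C3 at the transition state is 0.17 Å longer than the calculated value. For the other forming bond, the forecast of 2.15 Å for N4-C8 is 0.08 Å longer than the calculated value and counts as a hit.

How far has each bond come? A convention for these notes: bond orders are Wiberg bond orders in the IAO basis and charges are IAO charges, at B3LYP-D3(BJ)/def2-SVP. The forming bonds stand at N6-C3 with a bond order of 0.29 at the transition state and N4-C8 with a bond order of 0.41. Among the bonds already present, the saddle point has N6-N1 with a bond order of 1.36, C3-C8 with a bond order of 1.49 and N4-N1 with a bond order of 2.09. N6-C3 has covered 30% of the way to its product bond order, and N4-C8 has covered 41% of the way to its product bond order. On average the two forming bonds stand at 36% of their change in bond order, and the saddle point is early. The path has a single stage. The blind forecast that N4-C8 would be further along than N6-C3 at the transition state has the numbers leaning in its favour: they put N4-C8 ahead, though not by enough on every measure for a firm call.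

Which partner gives electrons? Partner B has given up 0.09 e of charge at the transition state, and partner A has taken up 0.09 e of charge at the transition state.

For the energies from here on, the level is ωB97M-V/def2-TZVP//B3LYP-D3(BJ)/def2-SVP in the gas phase, the energies are given in free energy (low modes after Grimme, 1 M) and a barrier is counted from the separated molecules, unless something else is named. How high is the step? The calculation arrives at a barrier of 29.0 kcal/mol above the separated molecules, in free energy (low modes after Grimme, 1 M) at ωB97M-V/def2-TZVP//B3LYP-D3(BJ)/def2-SVP in the gas phase. Checking that height, the blind forecast of 30.0 kcal/mol for the barrier in free energy (low modes after Grimme, 1 M) above the separated molecules at ωB97M-V/def2-TZVP//B3LYP-D3(BJ)/def2-SVP in the gas phase lies 1.0 kcal/mol over the calculated value and counts as a hit.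

What does it cost to bend each partner into shape? The electronic distortion energy of partner A at B3LYP-D3(BJ)/def2-SVP in the gas phase, 23.0 kcal/mol, is larger than that of partner B, 7.1 kcal/mol. The 23.0 kcal/mol of electronic energy to distort partner A, the 7.1 kcal/mol of electronic energy to distort partner B and the electronic interaction energy of -20.8 kcal/mol between them add up to the barrier of 9.3 kcal/mol in electronic energy above the separated molecules at B3LYP-D3(BJ)/def2-SVP in the gas phase.

Where does the step end? The path closes with a reaction energy that comes to -20.1 kcal/mol between the separate, relaxed molecules of the two sides, in free energy (low modes after Grimme, 1 M) at ωB97M-V/def2-TZVP//B3LYP-D3(BJ)/def2-SVP in the gas phase.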